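`C[C:7](=O)[O:4]/[CH:1]=[CH:9]\[CH:6]=[N:8]\CC#N`

What changes between the two molecules of this step, and at which atoms?

Let us begin with the groups at the reacting atoms. C7 is a carbonyl carbon that carries a methyl group and, on the left of the reaction, O4. N8 is an imine nitrogen that carries a cyanomethyl group. The reaction as drawn is `C[C:7](=O)[O:4]/[CH:1]=[CH:9]\[CH:6]=[N:8]\CC#N>>C[C:7](=O)[N:8](CC#N)/[CH:6]=[CH:9]\[CH:1]=[O:4]`. The step drawn here, read from left to right, is a 1,5-shift of an acyl group from oxygen to nitrogen.

Now take each side in turn. The molecule on the left is an acetate ester: O4 joins the acetyl group to a chain of three carbons, C1, C9 and C6, and that chain ends at the imine. The molecule on the right is an amide: N8 carries the acetyl group and the cyanomethyl group, and its third bond goes to the same chain, which now ends in an aldehyde with C1 as its carbonyl carbon and O4 as its oxygen. On the product side N8-C7 is the new bond, and O4-C7 is lost. Within the chain, C6-C9 rises to a double bond and C1-O4 rises to a double bond. N8-C6 drops to a single bond and C9-C1 drops to a single bond.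

The two levels differ in how the energy is computed, not in the structures: the geometries are those of B3LYP-D3(BJ)/def2-SVP; the energies are electronic, in the gas phase; reaction energies are differences between the reactant and the product, each at its lowest located minimum. From B3LYP-D3(BJ)/def2-SVP to B3LYP-D3(BJ)/def2-TZVP this step's reaction energy goes from -5.3 kcal/mol to -2.4 kcal/mol; that is a shift of +2.9 kcal/mol. For this class (156 counted steps), the same change of level shifts the reaction energy by +1.5 kcal/mol in the median, by +0.6 kcal/mol to +2.4 kcal/mol in eight of ten; this step is among those counted and lies over that span. Given a further step of the class, add 1.5 kcal/mol to the value at B3LYP-D3(BJ)/def2-SVP, and the result estimates that step's reaction energy at B3LYP-D3(BJ)/def2-TZVP, with a margin of 0.9 kcal/mol, that span's farthest reach from its median; the margin is on the shift between the two levels alone, not on how accurate either level is. Applied to this step, the rule turns -5.3 kcal/mol into -3.8 kcal/mol (plus 1.5 kcal/mol); the calculation at B3LYP-D3(BJ)/def2-TZVP has -2.4 kcal/mol; the difference, 1.4 kcal/mol, is outside the margin.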